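Right, I read the two partners as drawn. One is `C[N+:2](=[CH2:7])[N-:6]C(=O)C(F)(F)F`. N2 carries a methyl group and stands double-bonded to C7, a methylene end. N2 bears the formal positive charge. Its neighbour N6 bears the formal negative charge, and the trifluoroacetyl group sits on N6. The other partner is `OC[C:5]#[CH:3]`. C3 is the terminal carbon and carries one hydrogen. C5 is the inner carbon of the triple bond, and the hydroxymethyl group sits on it. I write the whole step down: `C[N+:2](=[CH2:7])[N-:6]C(=O)C(F)(F)F.OC[C:5]#[CH:3]>>C[N:2]1[CH2:7][CH:3]=[C:5](CO)[N:6]1C(=O)C(F)(F)F`. As drawn, from left to right, this step is a 1,3-dipolar cycloaddition of an azomethine imine to an alkyne.

Now the bonds, one at a time. C7-C3 forms. N6-C5 forms. C7-N2 drops to a single bond. C3-C5 drops to a double bond. The formal charges on N2 and N6 are gone in the drawn product. The methyl group stays on N2, the trifluoroacetyl group stays on N6, and the hydroxymethyl group stays on C5. Reading round the new ring of `CN1CC=C(CO)N1C(=O)C(F)(F)F`, I count five atoms.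

That much the drawing gives me. The path stays open: where the transition state lies, how high the barrier stands, and in what order the two new bonds change. For that I turn to the calculation. The level is B3LYP-D3(BJ)/def2-SVP in the gas phase, the energies are given in electronic energy and a barrier is counted from the complex of the two partners, unless something else is named. The bond orders are of Wiberg's kind, in the IAO basis.

I keep my eye on C7 with C3, and on N6 with C5. 1% into the stretch of the path in which the bonds change, the electronic energy at B3LYP-D3(BJ)/def2-SVP in the gas phase stands at 6.8 kcal/mol above the complex of the two partners; C7-C3 is 2.53 Å long (bond order 0.08), N6-C5 is 2.82 Å long (0.03).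

Where does the transition state lie? The transition state is reached at 25% of the stretch of the path in which the bonds change. How high is the barrier? The calculation finds a 14.3 kcal/mol barrier at B3LYP-D3(BJ)/def2-SVP in the gas phase, in electronic energy, above the complex of the two partners. Beside it I set a 17.0 kcal/mol barrier at ωB97M-V/def2-TZVP//B3LYP-D3(BJ)/def2-SVP in the gas phase, in electronic energy, above the complex of the two partners. How far have the bond changes come at that point? Judged by how far the bond changes have come at the transition state, 29% on average (under 40% early, over 60% late), the transition state is early; the per cent of the stretch says where it lies on the way, which is another measure. Which new bond has come further there? C7-C3 is further along than N6-C5 at the transition state. Do the two bonds change together or one after the other? Along the path N6-C5 lags behind C7-C3. Where does each reach its halfway mark? C7-C3 is half changed at 28% of the stretch of the path in which the bonds change, and N6-C5 is half changed at 58% of that stretch.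

I turn once more to C7 with C3, and to N6 with C5. 99% into the stretch of the path in which the bonds change, the electronic energy at B3LYP-D3(BJ)/def2-SVP in the gas phase stands at 32.2 kcal/mol below the complex of the two partners; C7-C3 is 1.52 Å long (bond order 1.01), N6-C5 is 1.48 Å long (0.94). From the point at 99% of that stretch the energy has 9.7 kcal/mol yet to fall to the minimum at the product end of the path. The whole step comes with a -41.9 kcal/mol reaction energy at B3LYP-D3(BJ)/def2-SVP in the gas phase, in electronic energy, between the minima at the two ends of the path.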